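`c1ccc(/[CH:3]=[CH:1]/[CH:9]=[CH:7]/COC[CH:5]=[CH2:8])nc1`

The pyridine ring sits on C3, at one end of the conjugated chain C3, C1, C9, C7. The other end, C7, carries a methylene group that leads through the ether oxygen and a second methylene group to C5. C5 is the inner carbon of a terminal alkene, and C8 is its methylene end. The whole change is `c1ccc(/[CH:3]=[CH:1]/[CH:9]=[CH:7]/COC[CH:5]=[CH2:8])nc1>>c1ccc([C@@H:3]2[CH2:8][C@H:5]3COC[C@@H:7]3[CH:9]=[CH:1]2)nc1`. As drawn, from left to right, this step is an intramolecular Diels-Alder reaction. The new bonds C7-C5 and C3-C8 form, C9-C1 rises to a double bond, and C7-C9, C1-C3 and C5-C8 drop to single bonds. The product holds a six-membered carbocycle fused to a five-membered ring that contains the oxygen. The saddle point of this path has a trans ring fusion.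

From the structures, the pyridyl group on C3 should extend conjugation and lower the barrier modestly. The unactivated alkene should offer scant electronic help. The forecaster reasoned that the tether would give the main assistance by holding the partners close. It thought the trans fusion of the two rings would place the saddle point somewhat above a relaxed approach of separate partners. The forecaster reasoned that trading two pi bonds for two new single bonds would make the reaction strongly exothermic. It expected the lost pyridyl conjugation and the trans-fused framework to trim that somewhat.

How high, then, is the saddle point? What follows is electronic energy at ωB97M-V/def2-TZVP on geometries from B3LYP-D3(BJ)/def2-SVP in the gas phase wherever nothing else is named, with each barrier counted from the reactant at its lowest located minimum. The calculation finds a barrier in electronic energy above the reactant at its lowest located minimum at ωB97M-V/def2-TZVP//B3LYP-D3(BJ)/def2-SVP in the gas phase that comes to 26.3 kcal/mol. The blind forecast of 26.0 kcal/mol for the barrier in electronic energy above the reactant at its lowest located minimum at ωB97M-V/def2-TZVP//B3LYP-D3(BJ)/def2-SVP in the gas phase came out 0.3 kcal/mol too low, which counts as a hit.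

From where is that climb counted? The path has a starting point of its own, and from it the same saddle point stands at a barrier in electronic energy above the minimum at the reactant end of the path at ωB97M-V/def2-TZVP//B3LYP-D3(BJ)/def2-SVP in the gas phase that comes to 21.1 kcal/mol.

How far does the number move when the geometries stay fixed and only the method of scoring them changes? With the saddle point and the minima on both sides kept as optimised at B3LYP-D3(BJ)/def2-SVP, the barrier in electronic energy above the reactant at its lowest located minimum in the gas phase comes to 22.9 kcal/mol at B3LYP-D3(BJ)/def2-SVP, 24.3 kcal/mol at M06-2X/6-31G(d), 26.6 kcal/mol at M06-2X/def2-TZVP, 20.4 kcal/mol at PBE0-D3(BJ)/def2-SVP and 26.3 kcal/mol at ωB97M-V/def2-TZVP. Against the level that supplied the geometries, in electronic energy in the gas phase, the change from B3LYP-D3(BJ)/def2-SVP to M06-2X/6-31G(d)//B3LYP-D3(BJ)/def2-SVP raises the barrier, counted from the reactant at its lowest located minimum, by 1.4 kcal/mol. Likewise, in electronic energy in the gas phase, the change from B3LYP-D3(BJ)/def2-SVP to M06-2X/def2-TZVP//B3LYP-D3(BJ)/def2-SVP raises the barrier, counted from the reactant at its lowest located minimum, by 3.7 kcal/mol. In the opposite direction, in electronic energy in the gas phase, the change from B3LYP-D3(BJ)/def2-SVP to PBE0-D3(BJ)/def2-SVP//B3LYP-D3(BJ)/def2-SVP lowers the barrier, counted from the reactant at its lowest located minimum, by 2.5 kcal/mol.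

The step ends in the bicyclic product. The path shows a -36.8 kcal/mol reaction energy in electronic energy between the minima at the two ends of the path at ωB97M-V/def2-TZVP//B3LYP-D3(BJ)/def2-SVP in the gas phase. Its two ends also carry a -31.6 kcal/mol reaction energy in electronic energy between the minima at the two ends of the path at B3LYP-D3(BJ)/def2-SVP in the gas phase. The calculation also has a -33.0 kcal/mol reaction energy in electronic energy between the separate, relaxed molecules of the two sides at ωB97M-V/def2-TZVP//B3LYP-D3(BJ)/def2-SVP in the gas phase. The blind forecast of -34.0 kcal/mol for the reaction energy in electronic energy between the separate, relaxed molecules of the two sides at ωB97M-V/def2-TZVP//B3LYP-D3(BJ)/def2-SVP in the gas phase came out 1.0 kcal/mol too low, which counts as a hit.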